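On seeing `Cn1c(CNC(=O)[C@H]2[C@@H](c3ccc(F)cc3)C2(C)C)cnc1[S@:7]([CH2:3][CH:4]=[CH2:8])=[O:2]>>[CH:4]([CH2:8][O:2][S:7]c1ncc(CNC(=O)[C@H]2[C@H](C2(C)C)c2ccc(F)cc2)n1C)=[CH2:3]` the forecaster reasoned that O2 was a good nucleophilic end and that the allyl bond C3-S7 was weak.

In kind, the step is a [2,3]-sigmatropic shift of an allyl sulfoxide.

Reading the drawing: C8-O2 forms and C3-S7 breaks. C4-C3 rises to a double bond, C8-C4 drops to a single bond, and S7-O2 drops to a single bond. S7 is bonded to the imidazole ring at the carbon between the two nitrogens. The side chain with the amide, the cyclopropane and the fluorophenyl group is attached to a ring carbon next to the methylated nitrogen.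

How high should the climb be? The forecaster reasoned that the transition state would need little charge separation beyond that of the sulfoxide. It reasoned that the imidazole ring was rather electron-withdrawing and that it should stabilise thiolate-like character developing on sulfur. The forecaster concluded that the barrier should sit slightly below that of a simple alkyl sulfoxide.

How long should the two changing bonds be at the saddle point? The forecaster reasoned that large bonds and a loose geometry at sulfur would let C3-S7 stretch readily. C8-O2 was expected to stand well longer than a finished carbon-oxygen bond.

Now the calculation. A neural network potential named OrbMol v2 provided structures and energies. For everything that comes next, gas-phase electronic energy is meant, counted from the minimum on the reactant side.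

For the step as a whole, the calculation returns a reaction energy of -2.2 kcal/mol between the two end minima. For the climb itself it has a barrier that comes to 24.0 kcal/mol. The blind forecast of 21.0 kcal/mol for the barrier ended up 3.0 kcal/mol too low. The barrier belongs to one starting conformer.

Next, the bonds at the saddle point. The bond orders are of Wiberg's kind, by GFN2-xTB. The two bonds that form and break show a C8-O2 bond order of 0.35 at the transition state and a C3-S7 bond order of 0.36. Among the allyl carbons there is a C4-C3 bond order of 1.50, beside a C8-C4 bond order of 1.44. The sulfur-oxygen link shows an S7-O2 bond order of 1.57.

Now the distances. The reactant has C3-S7 at 1.83 Å at the reactant end. The saddle point has C3-S7 measuring 2.42 Å at the saddle. The guess of 2.40 Å for C3-S7 lay 0.02 Å too short.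

On the oxygen side, the product has a C8-O2 separation of 1.44 Å at the product end. The saddle point shows C8-O2 at 2.00 Å at the transition state. The forecast of 2.10 Å for C8-O2 turned out 0.10 Å too long. The potential approximates ωB97M-V/def2-TZVPD. The energy of the saddle point was lowered by three tenths of a kcal/mol, a correction fitted to DFT on similar steps. The gas-phase reaction energy does not settle the direction: in solution an allylic sulfoxide is usually more stable than its sulfenate, though less so with an electron-poor ring on sulfur.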